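At the reactant end of the path, before any bond has started to change, two molecules are present, and no bond joins them. The step as drawn is `C[C:6]#[N+:2][S-:9].CC[C:7]#[C:1]C(=O)OC>>CC[c:7]1[c:6](C)[n:2][s:9][c:1]1C(=O)OC`. As drawn, from left to right, this step is a 1,3-dipolar cycloaddition of a nitrile sulfide to an alkyne.

The nitrile sulfide, `C[C:6]#[N+:2][S-:9]`, is a chain that runs from C6 through N2 to S9. C6 carries a methyl group and is drawn with a triple bond to N2. N2 bears the formal positive charge and carries no group. S9 stands at the end of the chain, bears the formal negative charge and carries no group either. The alkyne, `CC[C:7]#[C:1]C(=O)OC`, has its triple bond between C7 and C1. C7 carries an ethyl group, attached through its methylene carbon. C1 carries a methyl ester group, attached through its carbonyl carbon. None of C6, C7 and C1 carries a hydrogen.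

Reading across to the right side, two bonds form. C6-C7 forms between the carbon that bears the methyl group and the carbon that bears the ethyl group. S9-C1 forms between the sulfur end of the chain and the carbon that bears the ester group. C6-N2 and C7-C1 are triple bonds as drawn on the left; on the right, the same pairs of atoms stand as bonds of a ring. No atom leaves in this step: every atom of the two reactants stands in the product, `CC[c:7]1[c:6](C)[n:2][s:9][c:1]1C(=O)OC`.

The product is a five-membered ring of three carbons, one nitrogen and one sulfur. Going round it from S9, the atoms run C1, C7, C6, N2 and back to S9. C1 and C7 come from the alkyne; C6, N2 and S9 come from the nitrile sulfide. The ester group stands on C1, beside S9. The ethyl group stands on C7, between C1 and C6. The methyl group stands on C6, beside N2. N2 and S9 carry no group in the product, as in the reactant, and the three groups pass across unchanged as drawn.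

Counted from the complex of the two partners, the energies are electronic, at B3LYP-D3(BJ)/def2-SVP in the gas phase; how far a bond has come is measured by the share made of its change in Wiberg bond order from end to end of the path. This step's barrier is 15.1 kcal/mol and its reaction energy -75.5 kcal/mol. The saddle point has C6-C7 at 2.31 Å (bond order 0.23) and S9-C1 at 2.77 Å (bond order 0.19). The 205 steps of its class, computed alike, have a median of 18% for how far the two forming bonds have come at the saddle point, and eight of ten lie between 16% and 20%; here it is 18% on the mean: this step lies inside that span. These steps split at their median reaction energy, -75.4 kcal/mol: the more downhill half has its saddle points at a median of 17%, the other half at 19%: in this class the bonds have come less far at the saddle points of the more downhill steps; this step is of the more downhill half. Its class beside two others computed alike, in the order of their median reaction energies; each gives that median and the median of how far the bonds have come at the saddle points: this step's class, 205 steps: -75.4 kcal/mol, 18%; a retro-Diels-Alder loss of an alkene from a bicyclooctadiene to an arene, 43 steps: -10.3 kcal/mol, 50%; a retro-hetero-Diels-Alder loss of carbon dioxide from a 3,6-dihydro-2-pyranone to a diene, 409 steps: -0.4 kcal/mol, 53%. Eight of ten or more of the steps of this step's class keep within 2 points of its median; allow for as much on a next step of the class; less far the more downhill that next step is.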